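The bonds to be made and broken in `C[C:6]([CH3:4])=[C:7](c1ccco1)[CH:2]=[O:9]>>C[C:6](=[CH2:4])/[C:7](c1ccco1)=[CH:2]\[OH:9]` are H4-O9, which forms, and H4-C4, which breaks. The step drawn here, read from left to right, is a [1,5] sigmatropic shift of hydrogen from a methyl group, cis to the carbonyl group, to the oxygen of an enone or enal, giving a dienol. The reactant is `C[C:6]([CH3:4])=[C:7]([CH:2]=[O:9])c1ccco1`, an aldehyde in which C2 carries a hydrogen and is double-bonded to O9. C2 sits on C7, and C7 is double-bonded to C6. Besides C2 and C6, C7 bears a furan ring, joined through the ring carbon next to the ring oxygen. C6 carries two methyl groups; C4 is the carbon of one of them, with H4 among its three hydrogens. C4 and O9 are the two ends of the chain C4, C6, C7, C2, O9. The product is `[CH2:4]=[C:6](C)/[C:7](=[CH:2]\[OH:9])c1ccco1`. In it, C4-C6 rises to a double bond, C7-C2 rises to a double bond, C6-C7 drops to a single bond and C2-O9 drops to a single bond. C4 is now a methylene end with two hydrogens, C6 bears one methyl group, and C2 bears a hydrogen and a hydroxyl group made up of O9 and the former H4. Counted from the reactant at its lowest located minimum: electronic energies, gas phase, geometries from B3LYP-D3(BJ)/def2-SVP throughout. 25.0 kcal/mol at B3LYP-D3(BJ)/def2-SVP, 26.3 kcal/mol at B3LYP-D3(BJ)/def2-TZVP: this step's barrier moves by +1.3 kcal/mol between the two. The moves of 225 steps computed alike in its class have the median +1.1 kcal/mol; eight of ten of those steps lie between +0.7 kcal/mol and +1.7 kcal/mol: this step lies inside that span. Take what B3LYP-D3(BJ)/def2-SVP gives for the barrier of a next step computed alike, add the class's median, and the result estimates the B3LYP-D3(BJ)/def2-TZVP barrier within an allowance of 0.6 kcal/mol: eight of ten or more of the counted steps lay inside. On this step itself the barrier at B3LYP-D3(BJ)/def2-SVP lies 1.3 kcal/mol from the one at B3LYP-D3(BJ)/def2-TZVP; the median added brings it to 26.1 kcal/mol, 0.2 kcal/mol away: within the allowance. The 225 steps counted include this step.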